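Which bonds have to be made and broken in `C/[CH:3]=[CH:1]\O.C[C:6](=O)[C:2](N)=O>>C[C:6](=O)[C@H:3](C)[C@H:1](O)[C:2](N)=O`? C2-C1 forms, C6-C3 forms, C2-C6 breaks, and C1-C3 drops to a single bond.

Where do these atoms sit? In the first molecule, C3 carries a methyl group and C1 a hydroxyl group, and a double bond joins the two. In the second molecule, C6 carries a methyl group and a carbonyl oxygen, while C2 carries a carbonyl oxygen and an amino group. Now read the product. C2 and C6 are no longer bonded to each other, and the chain runs C6, C3, C1, C2. The ketone end stands on C3, and the amide end stands on C1, which keeps its hydroxyl group. All four bond changes belong to the same step, and at its saddle point C1, C2, C3 and C6 form a ring of four atoms.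

Where was that saddle point found? It and the minima on both sides were optimised at B3LYP-D3(BJ)/def2-SVP, and every other level you meet here is a single point on those geometries.

That leaves you with some open questions. How high is this barrier? How far does the number differ from level to level, with the geometries held as they are? Which way does each shift go?

Keep the convention in mind: the level is B3LYP-D3(BJ)/def2-SVP in the gas phase and the energies are given in electronic energy, unless something else is named; a barrier is counted from the separated molecules.

Take the shifts before the barriers. Begin with a level on the same basis set: set against B3LYP-D3(BJ)/def2-SVP, B3LYP/def2-SVP//B3LYP-D3(BJ)/def2-SVP raises the barrier, counted from the separated molecules, by 8.6 kcal/mol, both in electronic energy in the gas phase. Now change the basis set as well and take a second functional: set against B3LYP-D3(BJ)/def2-SVP, M06-2X/def2-TZVP//B3LYP-D3(BJ)/def2-SVP raises the barrier, counted from the separated molecules, by 2.7 kcal/mol, both in electronic energy in the gas phase. And a third functional on that basis set? Set against B3LYP-D3(BJ)/def2-SVP, ωB97M-V/def2-TZVP//B3LYP-D3(BJ)/def2-SVP raises the barrier, counted from the separated molecules, by 2.7 kcal/mol, both in electronic energy in the gas phase.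

Now for the barriers themselves, in the same order of levels, with the geometry's own level at the head. The barrier in electronic energy above the separated molecules in the gas phase, always with the saddle point and the minima on both sides as optimised at B3LYP-D3(BJ)/def2-SVP, comes to 45.6 kcal/mol at B3LYP-D3(BJ)/def2-SVP, 54.1 kcal/mol at B3LYP/def2-SVP, 48.3 kcal/mol at M06-2X/def2-TZVP and 48.3 kcal/mol at ωB97M-V/def2-TZVP.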